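The nitrile oxide `Cl[C:4]#[N+:5][O-:7]` carries a chlorine atom on C4, and C4 is joined to N5, which bears the terminal oxygen O7. The second molecule, `CC(=O)O[C:2]1=[CH:1]CCCC1`, is a six-membered ring with one double bond, C1-C2. C2 bears the acetoxy group through its ester oxygen and is bonded to a ring methylene group; C1 bears one hydrogen and is likewise bonded to a ring methylene group. The chain of C4, N5 and O7 can add across the double bond with its two ends, and each end can meet either alkene carbon, so two products can be drawn.

On the acetoxy-bearing carbon at oxygen path, C4-C1 forms and O7-C2 forms, giving `CC(=O)O[C@:2]12CCCC[C@H:1]1[C:4](Cl)=[N:5][O:7]2`. On the acetoxy-bearing carbon at carbon path, C4-C2 forms and O7-C1 forms, giving `CC(=O)O[C@:2]12CCCC[C@H:1]1[O:7][N:5]=[C:4]2Cl`. In each product a new five-membered ring, holding C1, C2, C4, N5 and O7, is fused to the six-membered ring, and C1-C2 drops to a single bond. C4-N5 is drawn as a triple bond in the nitrile oxide and as a double bond in both products.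

The forecaster reasoned that the ester oxygen on C2 would push electron density onto the remote carbon C1. C2 would then be the electron-poor carbon in a polarised approach. The forecaster thought that C4 would be the electrophilic end of the nitrile oxide and that O7 would be its nucleophilic end. Matching the ends should then favour C4-C1 and O7-C2. The forecaster argued that the slender oxygen end would tolerate the fully substituted C2 with greater ease than the chlorine-bearing C4 would. Sending C4 to C2 should bring the chlorine into contact with the ester group and the ring. The forecaster expected that the path placing the acetoxy-bearing carbon at oxygen would have the lower barrier, and it judged that the gap between the two barriers would be a clear one.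

Barriers are counted from the separated molecules; unless something else is named they are given in electronic energy, in the gas phase, at ωB97M-V/def2-TZVP//B3LYP-D3(BJ)/def2-SVP. The blind forecast that the acetoxy-bearing carbon at oxygen path would have the lower barrier holds: the barrier in electronic energy above the separated molecules at ωB97M-V/def2-TZVP//B3LYP-D3(BJ)/def2-SVP in the gas phase on the acetoxy-bearing carbon at carbon path, 12.5 kcal/mol, is higher than that on the acetoxy-bearing carbon at oxygen path, 10.1 kcal/mol. On the size of the separation, the blind forecast of 4.0 kcal/mol for the gap by which the acetoxy-bearing carbon at oxygen path would lie below the other, both barriers taken in electronic energy above the separated molecules at ωB97M-V/def2-TZVP//B3LYP-D3(BJ)/def2-SVP in the gas phase, came out 1.6 kcal/mol too large, which counts as a hit.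

In the calculation, the barrier in electronic energy above the separated molecules at ωB97M-V/def2-TZVP//B3LYP-D3(BJ)/def2-SVP in the gas phase of the acetoxy-bearing carbon at carbon path lies 2.4 kcal/mol above that of the acetoxy-bearing carbon at oxygen path. The acetoxy-bearing carbon at oxygen path is favoured over the acetoxy-bearing carbon at carbon path, of the paths computed.

What do the two transition states look like? At each one the reacting atoms form a ring of five atoms. The bond orders are of Wiberg's kind, in the IAO basis and the charges are IAO charges, at B3LYP-D3(BJ)/def2-SVP. The transition state is early in both paths. Progress along the new bonds is the measure to take up here: C4-C1 has covered 27% of the way to its product bond order at the transition state of the acetoxy-bearing carbon at oxygen path, and O7-C2 has covered 16% of the way to its product bond order. The rival pair, C4-C2 and O7-C1, has its own progress: C4-C2 has covered 27% of the way to its product bond order at the transition state of the acetoxy-bearing carbon at carbon path, and O7-C1 has covered 22% of the way to its product bond order.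

Charges give a second view of the same points. The two ends of the nitrile oxide carry -0.04 e on C4 at the transition state of the acetoxy-bearing carbon at oxygen path and -0.36 e on O7. The alkene carbons in that arrangement carry -0.19 e on C1 and 0.21 e on C2. In the rival arrangement the two ends carry -0.06 e on C4 at the transition state of the acetoxy-bearing carbon at carbon path and -0.32 e on O7. The alkene carbons there carry 0.17 e on C2 and -0.10 e on C1. For the oxygen end alone, the charge on O7 at the transition state of the acetoxy-bearing carbon at carbon path, -0.32 e, is more positive than that at the transition state of the acetoxy-bearing carbon at oxygen path, -0.36 e.

The two fused products are the next point of comparison. The reaction energy in electronic energy between the separate, relaxed molecules of the two sides at ωB97M-V/def2-TZVP//B3LYP-D3(BJ)/def2-SVP in the gas phase on the acetoxy-bearing carbon at carbon path, -60.0 kcal/mol, is higher than that on the acetoxy-bearing carbon at oxygen path, -65.5 kcal/mol.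

The method that supplied the geometries gives its own pair of barriers. The barrier in electronic energy above the separated molecules at B3LYP-D3(BJ)/def2-SVP in the gas phase on the acetoxy-bearing carbon at carbon path, 7.8 kcal/mol, is higher than that on the acetoxy-bearing carbon at oxygen path, 3.5 kcal/mol.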